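Reading `C[N:4]1[C:3](=[O:5])[C:7](=O)[C:6](Cl)=[C:2]1C(=O)C(F)(F)F>>C/[N:4]=[C:2](\C(=O)C(F)(F)F)[C:6](Cl)=[C:7]=O.[C-:3]#[O+:5]` from left to right, which bonds are made and broken, and what stands on each side?

No bond has to be made between atoms that are apart on the left; the two bonds that have to be broken are N4-C3 and C3-C7, the two ring bonds of C3.

As drawn, from left to right, this step is a loss of carbon monoxide from a pyrrole-2,3-dione to an imidoylketene.

The left side is one molecule, a five-membered ring of N4, C3, C7, C6 and C2. N4 carries a methyl group and is bonded to C3 and C2. C3 carries O5 by a double bond, and its neighbour C7 carries an oxygen of its own, also by a double bond. C6 carries chlorine, C2 carries a trifluoroacetyl group, and C6 and C2 are joined by the ring's carbon-carbon double bond.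

The right side is two molecules. One is the diatomic carbon monoxide, made up of C3 and O5 alone. C3-O5, a double bond in the ring, is a triple bond here, drawn with a formal negative charge on C3 and a formal positive charge on O5. The other is an open chain, with N4, C2, C6 and C7 in that sequence. N4-C2 rises to a double bond, and C6-C2 drops to a single bond. C7-C6 rises to a double bond, which gives C7, at the end of the chain, one double bond to C6 and one to its oxygen.

The geometries come from B3LYP-D3(BJ)/def2-SVP and stay the same at both levels; reaction energies are differences between the separate, relaxed molecules of the two sides; the comparison is of electronic energies in the gas phase.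

This step's reaction energy reads 43.7 kcal/mol at B3LYP-D3(BJ)/def2-SVP and 32.3 kcal/mol at ωB97M-V/def2-TZVP; the shift is -11.4 kcal/mol.

For this class (226 counted steps), the median shift is -10.5 kcal/mol and eight of ten fall between -11.2 kcal/mol and -9.6 kcal/mol; this step, one of those counted, lies under that span.

Given a further step of the class, take 10.5 kcal/mol off the value at B3LYP-D3(BJ)/def2-SVP, and the result estimates that step's reaction energy at ωB97M-V/def2-TZVP, allowing 0.9 kcal/mol (how far that span reaches from its median); what the margin covers is the shift's spread among the counted steps, not the error of either level.

For this step the rule yields 43.7 kcal/mol less 10.5 kcal/mol, that is 33.2 kcal/mol, where ωB97M-V/def2-TZVP gives 32.3 kcal/mol; the difference, 0.9 kcal/mol, is inside the margin; a step beyond the span's end nearer the median can still lie inside the margin, which is the span's longer side.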